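The ring of atoms in which the bonds change, in the reaction `C=C[C:4]#[N+:9][O-:5].C/[N:7]=[CH:2]/CCC#N>>C=C[C:4]1=[N:9][O:5][C@H:2](CCC#N)[N:7]1C`, holds five atoms: C4, N9, O5, C2 and N7. The step drawn here, read from left to right, is a 1,3-dipolar cycloaddition of a nitrile oxide to an imine. The left side has two separate molecules. The nitrile oxide `C=C[C:4]#[N+:9][O-:5]` brings the chain C4, N9, O5: a triple bond joins C4 to N9, N9 carries a formal positive charge, and O5, singly bonded to N9, carries a formal negative charge. A vinyl group stands on C4. The imine `C/[N:7]=[CH:2]/CCC#N` brings the double bond N7-C2, with a methyl group on N7 and, on C2, a hydrogen and a chain of two methylene groups that ends in the cyano group. The right side has one neutral molecule, `C=C[C:4]1=[N:9][O:5][C@H:2](CCC#N)[N:7]1C`, with no formal charges. Two bonds are new there. C4-N7 forms between the nitrile oxide carbon and the imine nitrogen. O5-C2 forms between the nitrile oxide oxygen and the imine carbon. No drawn bond breaks. C4-N9 drops to a double bond. N7-C2 drops to a single bond. C2 is a stereocentre on the product side, and the drawing gives it one configuration. Both reaction energies are differences between the separate, relaxed molecules of the two sides, product side less reactant side; energies, geometries and harmonic frequencies alike come from B3LYP-D3(BJ)/def2-SVP, gas phase; in this class two molecules become one; free energies are for ideal gases at 298.15 K, each species at 1 atm. A correction of +17.6 kcal/mol leads from this step's reaction energy of -38.9 kcal/mol in electronic energy to -21.3 kcal/mol in free energy. +14.5 kcal/mol is the entropy term by itself: two freely moving molecules have become one, which trades translation and rotation for vibration; beside the entropy term stands +3.1 kcal/mol of zero-point energy and thermal enthalpy. Over 22,021 computed steps of every class in which two molecules become one (up to 28 non-hydrogen atoms), around a median of +18.1 kcal/mol, four in five of the corrections lie from +16.1 kcal/mol to +19.7 kcal/mol; for a similar step of a class not counted here: add 18.1 kcal/mol to its electronic reaction energy; margin 2.0 kcal/mol. That count is mostly of cycloadditions, though, and a whole class of any kind can lie outside its margin, often at about 15 kcal/mol. Narrowed to this class (74 counted steps) the median correction is +17.5 kcal/mol and four in five fall between +16.3 kcal/mol and +18.8 kcal/mol; the step told here stands inside that range. The finer rule puts the reaction energy in free energy of a further step of the class at its electronic reaction energy plus 17.5 kcal/mol, margin 1.3 kcal/mol, as far as that range reaches from the median; such a margin covers the correction alone and says nothing of how accurate either reaction energy is. On this step the coarser rule gives -20.8 kcal/mol against -21.3 kcal/mol computed: 0.5 kcal/mol apart, inside the coarser rule's margin of 2.0 kcal/mol. The class's rule yields -38.9 kcal/mol plus 17.5 kcal/mol, that is -21.4 kcal/mol, and leaves 0.1 kcal/mol to the computed -21.3 kcal/mol: inside the class's margin of 1.3 kcal/mol; of the two the class's rule lands nearer.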